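`N#C[C:4]#[N+:6][O-:7].CC(=O)/[CH:3]=[CH:8]/Cl`

Groups sit directly on all three reacting carbons: a cyano group on C4 of `N#C[C:4]#[N+:6][O-:7]`, and an acetyl group on C3 and a chlorine atom on C8 of `CC(=O)/[CH:3]=[CH:8]/Cl`. The reaction as drawn is `N#C[C:4]#[N+:6][O-:7].CC(=O)/[CH:3]=[CH:8]/Cl>>CC(=O)[C@H:3]1[O:7][N:6]=[C:4](C#N)[C@@H:8]1Cl`. As drawn, from left to right, this step is a 1,3-dipolar cycloaddition of a nitrile oxide to an alkene. In the first molecule a chain runs from the cyano group through C4 to N6 and O7. C4 and N6 share a triple bond, N6 carries a formal positive charge and O7 a formal negative charge, and C4 bears no hydrogen. In the second molecule C3 and C8 share the double bond and each carries one hydrogen. The drawing places the acetyl group and the chlorine atom on opposite sides of that double bond. The acetyl group ends in a methyl group, and its carbonyl stands next to C3. Two new bonds join the molecules. C4-C8 forms between the carbon of the nitrile oxide and the carbon that bears chlorine. O7-C3 forms between the oxygen and the carbon that bears the acetyl group. In the same step C4-N6 drops to a double bond and C8-C3 drops to a single bond. At the saddle point the reacting atoms C4, N6, O7, C3 and C8 form a ring of five atoms. New in the product `CC(=O)[C@H:3]1[O:7][N:6]=[C:4](C#N)[C@@H:8]1Cl` is a five-membered ring that holds one oxygen and one nitrogen, and the formal charges are gone: C4 bears the cyano group, C8 bears chlorine and one hydrogen, C3 bears the acetyl group and one hydrogen, and C3 and C8 are both stereocentres. Counted from the separated molecules; in this class two molecules meet at the saddle point; all at B3LYP-D3(BJ)/def2-SVP in the gas phase, the geometries and harmonic frequencies too. Vibrations keep half a quantum each even at absolute zero: the zero-point energy; its change on the way to the saddle point goes into the barrier. The barrier goes from 9.8 kcal/mol in electronic energy to 9.9 kcal/mol with zero-point energy: by +0.1 kcal/mol. In the 1,460 reactions counted for this class the median correction is +0.8 kcal/mol, four in five from +0.2 kcal/mol to +1.2 kcal/mol. A margin of 0.6 kcal/mol around the electronic barrier plus 0.8 kcal/mol took in at least four in five of these reactions: keep it for a further reaction. This reaction's own sum, 10.6 kcal/mol, misses the computed 9.9 kcal/mol by 0.7 kcal/mol: outside the margin.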